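Exam question: follow the step `Clc1ccccc1[N:9]=[N+:8]=[N-:5].C/[CH:1]=[CH:6]/[N+](=O)[O-]>>C[C@@H:1]1[N:5]=[N:8][N:9](c2ccccc2Cl)[C@H:6]1[N+](=O)[O-]` along its path from the reactant end to the product end, and state where its transition state lies and how high its barrier stands.

At the reactant end stand two separate molecules. One is `[N-:5]=[N+:8]=[N:9]c1ccccc1Cl`, a benzene ring that carries a chlorine and, on the neighbouring ring carbon, a chain of three nitrogens: N9, N8 and N5. N9 is the atom bonded to the ring, N8 is the middle atom with a formal plus charge, and N5 is the terminal atom with a formal minus charge. The other is `C/[CH:1]=[CH:6]/[N+](=O)[O-]`, an alkene with the double bond C6-C1. C1 carries a methyl group, C6 carries a nitro group, and the two groups are drawn trans across that double bond.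

The product `C[C@@H:1]1[N:5]=[N:8][N:9](c2ccccc2Cl)[C@H:6]1[N+](=O)[O-]` has a ring of five atoms: C1, N5, N8, N9 and C6. Two bonds must form, N9-C6 and N5-C1. N9, the nitrogen on the benzene ring, ends up bonded to C6, the carbon with the nitro group. N5 ends up bonded to C1, the carbon with the methyl group. C6-C1 drops to a single bond. N9-N8 drops to a single bond as well. N5-N8 is drawn double in the product. C1 and C6 are stereocentres as drawn, and the methyl group and the nitro group stay on the same carbons.

As drawn, from left to right, this step is a 1,3-dipolar cycloaddition of an azide to an alkene. The path has a single stage.

For the account of the path, the level is B3LYP-D3(BJ)/def2-SVP in the gas phase, the energies are given in electronic energy and a barrier is counted from the complex of the two partners, unless something else is named. The charges are IAO charges and the bond orders are of Wiberg's kind, in the IAO basis.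

The pairs of atoms to watch are N9 with C6 and N5 with C1: the point at 3% of the stretch of the path in which the bonds change has an electronic energy at B3LYP-D3(BJ)/def2-SVP in the gas phase of 9.4 kcal/mol above the complex of the two partners, with 2.50 Å for N9-C6 (bond order 0.05), 2.51 Å for N5-C1 (0.07).

Where does the transition state lie? The transition state comes at 46% of the stretch of the path in which the bonds change.

How high does it stand? The calculation gives a barrier that comes to 19.9 kcal/mol above the complex of the two partners, in electronic energy at B3LYP-D3(BJ)/def2-SVP in the gas phase. Beside it stands a barrier that comes to 22.7 kcal/mol above the complex of the two partners, in electronic energy at ωB97M-V/def2-TZVP//B3LYP-D3(BJ)/def2-SVP in the gas phase.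

How far have the two forming bonds come at the transition state? The two forming bonds have made 38% of their change in bond order at the transition state, on average: by that measure (under 40% early, over 60% late) it is early; where it lies on the way, in per cent of the stretch, is another measure.

At the transition state, N9-C6 and N5-C1 are the bonds to look at: the point at 46% of the stretch of the path in which the bonds change has an electronic energy at B3LYP-D3(BJ)/def2-SVP in the gas phase of 19.9 kcal/mol above the complex of the two partners, with 2.11 Å for N9-C6 (bond order 0.32), 2.01 Å for N5-C1 (0.43).

From the point at 46% of that stretch the energy has 39.6 kcal/mol yet to fall to the minimum at the product end of the path. The path carries a reaction energy of -19.7 kcal/mol between the minima at the two ends of the path, in electronic energy at B3LYP-D3(BJ)/def2-SVP in the gas phase. This step's reaction energy is better taken from ωB97M-V/def2-TZVP, which on the same geometries gives -27.7 kcal/mol.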